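`CC(=O)C(C)(C)/C=C/[C@H](C)[C@@]1(O)C(=O)[C@H]2[C@@H](C=C[C@@H]2C)[C@H](C)[C@@H]1[OH:7].Cn1cc[n+:5]([C:8](C)=O)c1.CC(=O)[O-:4]`

Where does H7 stand at the transition state of the step `CC(=O)C(C)(C)/C=C/[C@H](C)[C@@]1(O)C(=O)[C@H]2[C@@H](C=C[C@@H]2C)[C@H](C)[C@@H]1[OH:7].Cn1cc[n+:5]([C:8](C)=O)c1.CC(=O)[O-:4]>>CC(=O)C(C)(C)/C=C/[C@H](C)[C@@]1(O)C(=O)[C@H]2[C@@H](C=C[C@@H]2C)[C@H](C)[C@@H]1[O:7][C:8](C)=O.CC(=O)[OH:4].Cn1cc[n:5]c1`? What happens here is an acyl transfer from an acyl imidazolium ion to an alcohol, with a carboxylate taking the proton.

The substrate is built on a six-membered ring fused to a five-membered ring. The reacting hydroxyl group is O7-H7, and O7 sits on a ring carbon. One neighbouring ring carbon bears a methyl group; the other bears a second hydroxyl group and a side chain that carries an alkene and a ketone. A ring ketone stands next to that second carbon. In the acetyl methylimidazolium, C8 is the carbonyl carbon of the acetyl group and is bonded to N5, and the ion bears the positive charge as drawn. The acetate bears the negative charge, and O4 is one of its two oxygens. Two bonds form, O7-C8 and H7-O4, and two break, C8-N5 and O7-H7. So H7 moves from O7 to O4, and C8 exchanges N5 for O7. How close does O7 come to C8 at the transition state, and how much of C8-N5 remains there? Is H7 bonded to O7, to O4, or to both?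

The two bonds that break measure C8-N5 at 1.45 Å at the path's start and O7-H7 at 1.00 Å in the path's first minimum. GFN2-xTB provided the Wiberg bond orders. H7 lies between O4 and O7, with H7-O4 of length 1.12 Å at the saddle point and O7-H7 at 1.32 Å in the transition structure. Around H7, the calculation yields H7-O4 with a bond order of 0.55 and O7-H7 with a bond order of 0.28. C8 is bonded to both of its partners, with O7-C8 at 1.84 Å in the transition structure and C8-N5 at 1.54 Å in the transition state. Around C8, the optimised structure has O7-C8 with a bond order of 0.42 and C8-N5 with a bond order of 0.79. The two bonds that form measure O7-C8 at 1.36 Å in the path's last minimum and H7-O4 at 0.98 Å in the path's last minimum.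

How high is the saddle point, and where does the step finish? Behind both geometries and energies stands OrbMol v2, a neural network potential. The potential was built to copy ωB97M-V/def2-TZVPD. The electronic energies were corrected by a small network trained on like steps at the potential's target DFT level. Gas-phase electronic energy is meant, counted from the path's first minimum; at the reactant end the molecules lie together as a single complex. The step has a barrier that comes to 18.5 kcal/mol. It carries a -6.0 kcal/mol reaction energy between the minima at either end, with the products still together as one complex. One conformer and arrangement of the partners was followed, and a lower one may exist. Zero-point energy is not part of the electronic energies, and a hydrogen moves in this step. The path ends with the imidazole off the carbon, and a shallow adduct in between cannot be ruled out at the reference level.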